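I start from the drawing: `C[Si](C)(C)C/[N:5]=[C:1](\C)[O:4][C:8](C)=O>>C[Si](C)(C)C[N:5]([C:8](C)=O)[C:1](C)=[O:4]`. What sits on the reacting atoms? C1 carries a methyl group, a double bond to N5 and a single bond to O4. N5 carries the trimethylsilylmethyl group. O4 links C1 to C8, and C8 is the carbonyl carbon of an acetyl group that also bears a methyl group. On the right, that acetyl group stands on N5. So N5-C8 forms and O4-C8 breaks. I commit to the rest: C1-O4 rises to a double bond, and C1-N5 drops to a single bond. The step drawn here, read from left to right, is a Mumm rearrangement.

The saddle point and the minima on both sides were optimised at B3LYP-D3(BJ)/def2-SVP. Every other level is a single point on those structures. Two questions stay open. How high is the barrier at each level? How far does the number differ from level to level?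

I fix the convention now: what follows is electronic energy at B3LYP-D3(BJ)/def2-SVP in the gas phase wherever nothing else is named, with each barrier counted from the reactant at its lowest located minimum. The calculation gives the step a barrier of 19.0 kcal/mol in electronic energy above the reactant at its lowest located minimum at B3LYP-D3(BJ)/def2-SVP in the gas phase. I write that down and go through the single points, one name at a time. The opening one yields a barrier of 17.7 kcal/mol in electronic energy above the reactant at its lowest located minimum at PBE0-D3(BJ)/def2-SVP//B3LYP-D3(BJ)/def2-SVP in the gas phase. Next comes a barrier of 22.3 kcal/mol in electronic energy above the reactant at its lowest located minimum at M06-2X/6-311+G(d,p)//B3LYP-D3(BJ)/def2-SVP in the gas phase. I keep that name, change the basis set and get a barrier of 22.9 kcal/mol in electronic energy above the reactant at its lowest located minimum at M06-2X/def2-TZVP//B3LYP-D3(BJ)/def2-SVP in the gas phase. I move to the next name and find a barrier of 19.6 kcal/mol in electronic energy above the reactant at its lowest located minimum at ωB97X-D/6-311+G(d,p)//B3LYP-D3(BJ)/def2-SVP in the gas phase. The last single point yields a barrier of 20.3 kcal/mol in electronic energy above the reactant at its lowest located minimum at ωB97M-V/def2-TZVP//B3LYP-D3(BJ)/def2-SVP in the gas phase.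

Now the two ends of the step, in the same order. I start with a -16.1 kcal/mol reaction energy in electronic energy between the separate, relaxed molecules of the two sides at B3LYP-D3(BJ)/def2-SVP in the gas phase. I note a -16.9 kcal/mol reaction energy in electronic energy between the separate, relaxed molecules of the two sides at PBE0-D3(BJ)/def2-SVP//B3LYP-D3(BJ)/def2-SVP in the gas phase. For the next pair I note a -15.2 kcal/mol reaction energy in electronic energy between the separate, relaxed molecules of the two sides at M06-2X/6-311+G(d,p)//B3LYP-D3(BJ)/def2-SVP in the gas phase and a -13.9 kcal/mol reaction energy in electronic energy between the separate, relaxed molecules of the two sides at M06-2X/def2-TZVP//B3LYP-D3(BJ)/def2-SVP in the gas phase. The final pair is a -16.1 kcal/mol reaction energy in electronic energy between the separate, relaxed molecules of the two sides at ωB97X-D/6-311+G(d,p)//B3LYP-D3(BJ)/def2-SVP in the gas phase and a -14.2 kcal/mol reaction energy in electronic energy between the separate, relaxed molecules of the two sides at ωB97M-V/def2-TZVP//B3LYP-D3(BJ)/def2-SVP in the gas phase.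

I return to the barrier and take the shifts one by one. Set against B3LYP-D3(BJ)/def2-SVP, PBE0-D3(BJ)/def2-SVP//B3LYP-D3(BJ)/def2-SVP lowers the barrier, counted from the reactant at its lowest located minimum, by 1.4 kcal/mol, both in electronic energy in the gas phase. I go on to the next name. Set against B3LYP-D3(BJ)/def2-SVP, M06-2X/6-311+G(d,p)//B3LYP-D3(BJ)/def2-SVP raises the barrier, counted from the reactant at its lowest located minimum, by 3.3 kcal/mol, both in electronic energy in the gas phase. Now its second basis set. Set against B3LYP-D3(BJ)/def2-SVP, M06-2X/def2-TZVP//B3LYP-D3(BJ)/def2-SVP raises the barrier, counted from the reactant at its lowest located minimum, by 3.9 kcal/mol, both in electronic energy in the gas phase. Two levels remain. Set against B3LYP-D3(BJ)/def2-SVP, ωB97X-D/6-311+G(d,p)//B3LYP-D3(BJ)/def2-SVP moves the barrier, counted from the reactant at its lowest located minimum, by 0.5 kcal/mol, which counts as about the same, both in electronic energy in the gas phase. I close the list. Set against B3LYP-D3(BJ)/def2-SVP, ωB97M-V/def2-TZVP//B3LYP-D3(BJ)/def2-SVP raises the barrier, counted from the reactant at its lowest located minimum, by 1.2 kcal/mol, both in electronic energy in the gas phase.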